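`C[C@@H:6]1[CH2:2][C:4](=O)[C@@H:9]1C`

Methyl groups sit on C6 and on C9, each of which also bears one hydrogen; C4 carries the carbonyl oxygen and C2 two hydrogens. The step as drawn is `C[C@@H:6]1[CH2:2][C:4](=O)[C@@H:9]1C>>C[CH:9]=[C:4]=O.C[CH:6]=[CH2:2]`. The steps of one class all share one pattern of changing bonds between the same elements; in this step two carbon-carbon bonds break and two carbon-carbon single bonds become double bonds; the members are steps that start from one molecule, taken from two public data sets and computed anew. In the steps of one class the same bonds change and the same ones share an atom; the members have at most 10 non-hydrogen atoms.

What is the reactant? It is a dimethylcyclobutanone, a four-membered carbon ring that runs C4, C9, C6, C2 and closes back on C4. Both C6 and C9 are drawn as stereocentres.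

Which bonds of that ring are lost? C9-C6 breaks, and C2-C4 breaks. These two bonds sit on opposite edges of the ring and share no atom, so the one ring gives two separate molecules.

What becomes of the two ring bonds that remain? C9-C4 rises to a double bond, and C6-C2 rises to a double bond.

What are the two products? One is methylketene, `C[CH:9]=[C:4]=O`, in which C4 now bears double bonds to C9 and to the oxygen. The other is propene, `[CH2:2]=[CH:6]C`, whose double bond joins C6, with its methyl group, to the methylene end C2.

In this class one molecule passes through the saddle point; level, geometries and harmonic frequencies: B3LYP-D3(BJ)/def2-SVP, gas phase; both barriers count from the minimum at the reactant end of the path. Zero-point energy is what a molecule's vibrations keep at absolute zero; a barrier takes in its change from starting point to saddle point. This step's barrier is 52.9 kcal/mol in electronic energy and 50.3 kcal/mol with zero-point energy: a correction of -2.6 kcal/mol. Among 63 steps of this class the correction runs from -4.4 kcal/mol to -2.0 kcal/mol in four cases of five, with -3.1 kcal/mol as its median; the step told here lies inside that range. To estimate a further step of this class, take 3.1 kcal/mol off its electronic barrier and expect to be within 1.3 kcal/mol, as for at least four in five counted steps. Here: 52.9 kcal/mol less 3.1 kcal/mol leaves 49.8 kcal/mol, against 50.3 kcal/mol computed: 0.5 kcal/mol apart, inside the margin.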